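Let us put the step on the board: `CN(C)C(=O)[N-:5]/[N+:8](C)=[N:1]/C.FC(F)(F)[C:2]#[CH:7]>>CN(C)C(=O)[N:5]1[N:8](C)[N:1](C)[CH:7]=[C:2]1C(F)(F)F`. Two bonds have to form, N1-C7 and N5-C2. N1-N8 drops to a single bond. C7-C2 is drawn triple on the left and double on the right. On the left, N5 carries the formal negative charge and N8 the formal positive charge. N5 also bears the carbonyl group with its dimethylamino end, methyl groups stand on N1 and N8, and the trifluoromethyl group stands on C2. On the right, N1, N8, N5, C2 and C7 make a ring of five atoms.

The step drawn here, read from left to right, is a 1,3-dipolar cycloaddition of an azimine to an alkyne.

The saddle point and the minima on both sides were optimised at B3LYP-D3(BJ)/def2-SVP, and at the saddle point the reacting atoms form a ring of five atoms. Every other level here is a single point on those structures. We have two questions for the board. How high is the barrier at the geometry's own level? And what number does each of the other levels give?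

Unless something else is named, an energy here is an electronic energy at B3LYP-D3(BJ)/def2-SVP in the gas phase, and a barrier is counted from the separated molecules. Our starting entry is a 4.4 kcal/mol barrier in electronic energy above the separated molecules at B3LYP-D3(BJ)/def2-SVP in the gas phase. We change the basis set next and write down a 4.1 kcal/mol barrier in electronic energy above the separated molecules at B3LYP-D3(BJ)/6-31G(d)//B3LYP-D3(BJ)/def2-SVP in the gas phase. The next single point brings a new functional, and the entry is a 3.7 kcal/mol barrier in electronic energy above the separated molecules at PBE0-D3(BJ)/def2-SVP//B3LYP-D3(BJ)/def2-SVP in the gas phase. The last single point has a new functional and a new basis set, and it brings an 11.6 kcal/mol barrier in electronic energy above the separated molecules at ωB97M-V/def2-TZVP//B3LYP-D3(BJ)/def2-SVP in the gas phase.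

Now we look at the two ends of the step, the separated reactants and the ring product. The geometry's own level has a reaction energy in electronic energy between the separate, relaxed molecules of the two sides at B3LYP-D3(BJ)/def2-SVP in the gas phase that comes to -61.8 kcal/mol. The single point with the other basis set has a reaction energy in electronic energy between the separate, relaxed molecules of the two sides at B3LYP-D3(BJ)/6-31G(d)//B3LYP-D3(BJ)/def2-SVP in the gas phase that comes to -60.6 kcal/mol. Next on the board we write a reaction energy in electronic energy between the separate, relaxed molecules of the two sides at PBE0-D3(BJ)/def2-SVP//B3LYP-D3(BJ)/def2-SVP in the gas phase that comes to -69.8 kcal/mol. The last entry in this column is a reaction energy in electronic energy between the separate, relaxed molecules of the two sides at ωB97M-V/def2-TZVP//B3LYP-D3(BJ)/def2-SVP in the gas phase that comes to -60.6 kcal/mol.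

How far does each barrier stand from the one at the geometry's own level? We take the levels in the order we used above. For the change of basis set, in electronic energy in the gas phase, the change from B3LYP-D3(BJ)/def2-SVP to B3LYP-D3(BJ)/6-31G(d)//B3LYP-D3(BJ)/def2-SVP moves the barrier, counted from the separated molecules, by 0.3 kcal/mol, which counts as about the same. For the next single point, in electronic energy in the gas phase, the change from B3LYP-D3(BJ)/def2-SVP to PBE0-D3(BJ)/def2-SVP//B3LYP-D3(BJ)/def2-SVP moves the barrier, counted from the separated molecules, by 0.7 kcal/mol, which counts as about the same. And for the last one, in electronic energy in the gas phase, the change from B3LYP-D3(BJ)/def2-SVP to ωB97M-V/def2-TZVP//B3LYP-D3(BJ)/def2-SVP raises the barrier, counted from the separated molecules, by 7.2 kcal/mol.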